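Before we look at any number, ask what the forecaster had in front of it. It could see the structures, the bonds that change, the level, the medium and the question; it could see no number from the calculation. Here is the step as drawn: `CC(=O)O/[CH:9]=[CH:6]\[CH2:4][O:7][C:1](C(F)(F)F)=[NH:2]>>CC(=O)O[C@H:9]([CH:6]=[CH2:4])[NH:2][C:1](C(F)(F)F)=[O:7]`. As drawn, from left to right, this step is a [3,3]-sigmatropic rearrangement of an allylic imidate to an amide (the Overman type).

What can you read off the drawing? Walk along the chain of the reactant and you meet C9, C6, C4, O7, C1 and N2. C9 carries the acetoxy group, and C1 carries the trifluoromethyl group. Which bonds change? N2-C9 forms and O7-C4 breaks. C1-O7 rises to a double bond, and N2-C1 drops to a single bond. C4-C6 rises to a double bond, and C6-C9 drops to a single bond. The reacting atoms form a ring of six atoms at the transition state, in a chair.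

Now put yourself in the forecaster's place. The forecaster reasoned that the step would trade a weak imidate carbon-nitrogen double bond and an allylic carbon-oxygen single bond for a strong amide carbonyl and a carbon-nitrogen single bond. It expected a large driving force from that trade. The forecaster reasoned that the oxygen on C9 would donate a lone pair to that carbon as it took on partial positive character. It expected this help to lower the barrier. And the look of the transition state? The forecaster concluded that so strong a driving force should make the transition state early. It expected O7-C4 to be stretched by then, while N2-C9 would remain the longer of the two.

Now for the calculation. You need one convention for the energies: unless the sentence names something else, read every energy as electronic energy at PBE0-D3(BJ)/def2-SVP on geometries from B3LYP-D3(BJ)/def2-SVP in the gas phase and every barrier as measured from the reactant at its lowest located minimum. How high is the barrier? The calculation gives a 32.9 kcal/mol barrier at PBE0-D3(BJ)/def2-SVP//B3LYP-D3(BJ)/def2-SVP in the gas phase, in electronic energy, above the reactant at its lowest located minimum. The blind forecast of 24.0 kcal/mol for the barrier in electronic energy above the reactant at its lowest located minimum at PBE0-D3(BJ)/def2-SVP//B3LYP-D3(BJ)/def2-SVP in the gas phase turned out 8.9 kcal/mol too low. For the step as a whole, the balance comes to a reaction energy of -18.8 kcal/mol at PBE0-D3(BJ)/def2-SVP//B3LYP-D3(BJ)/def2-SVP in the gas phase, in electronic energy, between the reactant and the product, each at its lowest located minimum.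

Turn now to the ring, and begin with the bond that breaks. The optimised reactant has an O7-C4 distance of 1.46 Å at the reactant end of the path. The saddle point stretches this to an O7-C4 distance of 2.06 Å at the transition state. The forecast of 1.98 Å for O7-C4 turned out 0.08 Å too short, which counts as a hit.

What about the bond that forms? The new bond settles at an N2-C9 distance of 1.44 Å at the product end of the path. In the optimised saddle point you find an N2-C9 distance of 2.25 Å at the transition state. The forecast of 2.30 Å for N2-C9 turned out 0.05 Å too long, which counts as a hit.

Lengths alone leave a question open, and the next one needs a second convention: the charges are IAO charges and the bond orders are of Wiberg's kind, in the IAO basis, at B3LYP-D3(BJ)/def2-SVP. Set O7 with a charge of -0.36 e at the reactant end of the path beside O7 with a charge of -0.44 e at the transition state. For the nitrogen, set N2 with a charge of -0.41 e at the reactant end of the path beside N2 with a charge of -0.47 e at the transition state.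

So how far have the bonds come? The saddle point carries a bond order of 0.26 for N2-C9 and a bond order of 0.32 for O7-C4. Around the ring you also read a bond order of 1.42 for C1-O7 and a bond order of 1.54 for N2-C1, and on the allyl side a bond order of 1.48 for C4-C6 and a bond order of 1.41 for C6-C9. N2-C9 has covered 26% of the way to its product bond order, and O7-C4 has covered 65% of the way to its product bond order. O7-C4 is further along than N2-C9 at the transition state, and along the path O7-C4 changes before N2-C9. Along the path the bonds change in one stage. The calculation also has a synchronicity of 0.58 at the transition state. On average the two forming and breaking bonds stand at 46% of their change in bond order at the transition state. The blind forecast that the transition state would be early does not hold: this is a central transition state.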